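At the reactant end of the path, before any bond has started to change, the two molecules of this step are still separate structures: `C[C:7](=[O:1])[C:3](C(F)(F)F)=[C:8]=[O:4].[CH2:2]=[O:9]>>C[C:7]1=[C:3](C(F)(F)F)[C:8](=[O:4])[O:9][CH2:2][O:1]1`. As drawn, from left to right, this step is a [4+2] cycloaddition of an alpha-oxoketene with a carbonyl compound to a 1,3-dioxin-4-one. The ketene `C[C:7](=[O:1])[C:3](C(F)(F)F)=[C:8]=[O:4]` is an open chain: O1 is doubly bonded to C7, C7 is singly bonded to C3, C3 is doubly bonded to C8, and C8 is doubly bonded to O4. C8 is therefore the central carbon of two adjacent double bonds, with C3 on one side and O4 on the other. Two substituents stand on this chain. C7 carries a methyl group beside O1, and C3 carries a trifluoromethyl group and lies between C7 and C8. The carbonyl compound `[CH2:2]=[O:9]` is formaldehyde: C2 carries two hydrogen atoms and is doubly bonded to O9, and it has no other substituent. The atoms that take up new partners are O1 and C8 at the ketene and C2 and O9 at the formaldehyde.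

Two bonds form in this step: O1-C2 and C8-O9. O1 attaches to the methylene end of the formaldehyde, and C8 attaches to its oxygen. No connection between atoms is lost as drawn; the remaining changes are changes of bond type. C2-O9 drops to a single bond. O1-C7 drops to a single bond, and C3-C8 drops to a single bond. C7-C3 rises to a double bond. O4 is drawn doubly bonded to C8 at both ends of the step. The product `C[C:7]1=[C:3](C(F)(F)F)[C:8](=[O:4])[O:9][CH2:2][O:1]1` has a six-membered ring that runs through C7, O1, C2, O9, C8 and C3 and back to C7. In that ring C2 is a methylene carbon between the two oxygen atoms O1 and O9, and C8 is a carbonyl carbon bonded to C3, O9 and O4, with O4 outside the ring. C7 keeps its methyl group and C3 keeps its trifluoromethyl group, one at each end of the new double bond C7-C3. The question along the path is how far O1-C2 and C8-O9 have come at the saddle point.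

At B3LYP-D3(BJ)/def2-SVP in the gas phase: electronic energies, counted from the complex of the two partners; a bond's progress is the share made of its change in Wiberg bond order between the path's two ends. 6.7 kcal/mol up to the saddle point, -29.4 kcal/mol from end to end of the path. The saddle point has O1-C2 at 2.15 Å (bond order 0.18) and C8-O9 at 2.11 Å (bond order 0.20). 19%: so far, on the mean, the two forming bonds have come at the saddle point; over 179 steps of the class, computed alike, the median is 23%, and the middle eight tenths run from 17% to 31%: this step lies inside that span. Of these steps the half with a reaction energy of -23.6 kcal/mol or under has its saddle points at a median of 21%, the other half at 26%: in this class the bonds have come less far at the saddle points of the more downhill steps; this step is of the more downhill half. Three classes, computed alike and ordered by their median reaction energies, each with that median and, behind it, the median of how far the bonds have come at its saddle points: 61 steps of the kind a 1,3-dipolar cycloaddition of a nitrile sulfide to a nitrile: -51.8 kcal/mol, 19%; this step's own class, 179 steps: -23.6 kcal/mol, 23%; 78 steps of the kind a [2,3]-sigmatropic rearrangement of a propargylic sulfenate to an allenyl sulfoxide: +4.1 kcal/mol, 50%. On a next step of this step's class allow for 8 points to either side of the class's median: eight of ten or more of its steps lie within that; less far the more downhill that next step is. At the more reliable ωB97M-V/def2-TZVP the median reaction energy for the [2,3]-sigmatropic rearrangement of a propargylic sulfenate to an allenyl sulfoxide would be about -4 kcal/mol in place of +4.1 kcal/mol, so over half of the steps counted for it are downhill, not uphill.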